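Start with the drawing, and read off what sits around the reacting atoms: `[C@@]1(C)([CH:5]C[C@H]1C(=O)C)CC/C=C(\C)C(=O)O.N#C[CH:8]=[CH2:9]>>C(/CC[C@@]1([C@H:5]([CH2:9][CH:8]C#N)C[C@H]1C(=O)C)C)=C(\C(O)=O)C`. The substrate holds a four-membered ring. C5 is a member of that ring and carries the unpaired electron. Its ring neighbours are a methylene carbon and a quaternary carbon, and that quaternary carbon bears a methyl group and the side chain with the carboxylic acid group. The acetyl group stands on the ring carbon opposite C5. Now look at the acrylonitrile: C8 carries the cyano group, and C9 is a methylene end. So what has to change? C5-C9 forms as the new bond, and C9-C8 falls to a single bond. Where is the unpaired electron in the product? You find it on C8, right beside the cyano group. In kind, the step is an attack of a carbon radical on an alkene with an acceptor group.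

How close are the two carbons at the saddle point? You see C5-C9 at 2.33 Å at the saddle point, and then C5-C9 at 1.53 Å at the product end of the path. And what about the alkene bond? The three pictures give C9-C8 of length 1.33 Å at the reactant end, C9-C8 at 1.35 Å in the transition structure and C9-C8 at 1.49 Å at the path's end.

What is the barrier, then? One convention for all the energies here: values are gas-phase electronic energy, counted from the complex of both partners. The source of the energies and coordinates is the neural network potential OrbMol v2. The addition faces a barrier that comes to 5.8 kcal/mol. And where does the step come out? The calculation closes it with a reaction energy that comes to -30.5 kcal/mol between the minima at either end. The barrier starts from a single arrangement and conformer of the partners, and a lower one is not ruled out. The potential was built to copy ωB97M-V with def2-TZVPD.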